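The drawn reaction, `C[N+:7](=[CH2:5])[N-:2]C(=O)C(F)(F)F.CC(=O)N[CH:4]=[CH2:8]>>CC(=O)N[C@@H:4]1[N:2](C(=O)C(F)(F)F)[N:7](C)[CH2:5][CH2:8]1`, puts a methyl group on N7, which carries the positive charge and is doubly bonded to the methylene end C5. Next to N7 stands N2, with the negative charge and a trifluoroacetyl group, an acyl group that ends in a trifluoromethyl group. In the other partner, C4 carries a hydrogen and the acetamido group, bonded through its nitrogen, and C8 is a methylene end doubly bonded to C4.

As drawn, from left to right, this step is a 1,3-dipolar cycloaddition of an azomethine imine to an alkene.

Reading across the arrow, C5 is joined to C8 and N2 to C4, so two bonds form. C5-N7 drops to a single bond, and C8-C4 drops to a single bond. N2 and N7 stay bonded to each other, N7 keeps its methyl group and N2 keeps its acyl group. In the drawn product neither N7 nor N2 carries a formal charge. The drawn product holds a five-membered ring with two neighbouring nitrogens in it, and the nitrogen of the acetamido group stays outside that ring.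

Following the path takes two conventions. Energies are given in electronic energy at B3LYP-D3(BJ)/def2-SVP in the gas phase and a barrier is counted from the complex of the two partners, unless something else is named. This step's numbers are for its endo transition state. The bond orders are of Wiberg's kind, in the IAO basis.

The atoms to look at are C5 and C8, then N2 and C4. In the calculation, at 26% of the stretch of the path in which the bonds change, the electronic energy at B3LYP-D3(BJ)/def2-SVP in the gas phase is 8.8 kcal/mol above the complex of the two partners, with C5-C8 at 2.24 Å (bond order 0.30), N2-C4 at 2.55 Å (0.12).

Where does the transition state lie? Judged by how far the bond changes have come at the transition state, 30% on average (under 40% early, over 60% late), the transition state is early; the per cent of the stretch says where it lies on the way, which is another measure.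

How high is the barrier? The calculation finds a 9.3 kcal/mol barrier at B3LYP-D3(BJ)/def2-SVP in the gas phase, in electronic energy, above the complex of the two partners. Beside it stands a 13.6 kcal/mol barrier at ωB97M-V/def2-TZVP//B3LYP-D3(BJ)/def2-SVP in the gas phase, in electronic energy, above the complex of the two partners.

Do C5-C8 and N2-C4 change together or one after the other? Along the path C5-C8 changes before N2-C4. For the two new bonds separately, C5-C8 is half changed at 37% of the stretch of the path in which the bonds change, and N2-C4 is half changed at 68% of that stretch. The path has a single stage.

Then the atoms to watch are N2 and C4, with C5 and C8 beside them. At 51% of the stretch of the path in which the bonds change, the electronic energy at B3LYP-D3(BJ)/def2-SVP in the gas phase is 3.2 kcal/mol above the complex of the two partners, with C5-C8 at 1.74 Å (bond order 0.79), N2-C4 at 2.36 Å (0.30).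

The point at 51% of that stretch is not the path's end: its energy stands 33.4 kcal/mol above the minimum at the product end of the path. The step has a -30.2 kcal/mol reaction energy at B3LYP-D3(BJ)/def2-SVP in the gas phase, in electronic energy, between the minima at the two ends of the path.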